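`CS[C:6]1=[CH:11][C@:5]2(c3ccccc3)[CH:9]=[CH:10][C@H:3]1[C:1](=O)[O:8]2`

Two bonds have to break in this step, C3-C1 and C5-O8, and none forms. In the reactant `CS[C:6]1=[CH:11][C@:5]2(c3ccccc3)[CH:9]=[CH:10][C@H:3]1[C:1](=O)[O:8]2`, C1 carries the carbonyl oxygen and is bonded to O8, and this two-atom bridge spans C3 and C5 of a six-membered carbocycle. C3 and C5 are the saturated carbons of that ring, and C6-C11 and C10-C9 are its two drawn double bonds. With C3-C1 and C5-O8 broken, the bridge leaves as carbon dioxide, `O=[C:1]=[O:8]`, and O8-C1 rises to a double bond. The six ring carbons remain as the benzene ring of `CS[c:6]1[cH:3][cH:10][cH:9][c:5](-c2ccccc2)[cH:11]1`, which has the phenyl group on C5 and the methylthio group on C6, with C11 between them. The ring bonds C3-C6, C3-C10, C5-C11 and C9-C5, single as drawn in the reactant, gain double-bond character in the product. The step drawn here, read from left to right, is a retro-Diels-Alder loss of carbon dioxide from the bicyclic adduct of a 2-pyrone and an alkyne.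

How high is the barrier to this loss of carbon dioxide, what energy separates the two sides, and how far do these numbers differ from level to level? The saddle point and the minima on both sides were optimised at B3LYP-D3(BJ)/def2-SVP, and every other level named below is a single point on those geometries. Throughout, energies are given in electronic energy at B3LYP-D3(BJ)/def2-SVP in the gas phase, unless something else is named, and a barrier is counted from the reactant at its lowest located minimum. For the bicyclic reactant, the calculation finds a 9.4 kcal/mol barrier in electronic energy above the reactant at its lowest located minimum at B3LYP-D3(BJ)/def2-SVP in the gas phase. The two sides of the step are separated by a reaction energy of -48.7 kcal/mol in electronic energy between the separate, relaxed molecules of the two sides at B3LYP-D3(BJ)/def2-SVP in the gas phase.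

The next level changes the functional and keeps the basis set, and its single points give a 12.8 kcal/mol barrier in electronic energy above the reactant at its lowest located minimum at PBE0-D3(BJ)/def2-SVP//B3LYP-D3(BJ)/def2-SVP in the gas phase. Set against the geometry's own level, going from B3LYP-D3(BJ)/def2-SVP to PBE0-D3(BJ)/def2-SVP//B3LYP-D3(BJ)/def2-SVP, in electronic energy in the gas phase, raises the barrier, counted from the reactant at its lowest located minimum, by 3.4 kcal/mol. For the two sides, the same single points give a reaction energy of -41.9 kcal/mol in electronic energy between the separate, relaxed molecules of the two sides at PBE0-D3(BJ)/def2-SVP//B3LYP-D3(BJ)/def2-SVP in the gas phase.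

The remaining level keeps that functional and changes the basis set, and here the saddle point stands at an 11.7 kcal/mol barrier in electronic energy above the reactant at its lowest located minimum at PBE0-D3(BJ)/def2-TZVP//B3LYP-D3(BJ)/def2-SVP in the gas phase. Again set against the geometry's own level, going from B3LYP-D3(BJ)/def2-SVP to PBE0-D3(BJ)/def2-TZVP//B3LYP-D3(BJ)/def2-SVP, in electronic energy in the gas phase, raises the barrier, counted from the reactant at its lowest located minimum, by 2.3 kcal/mol. The two sides of the step are then separated by a reaction energy of -45.7 kcal/mol in electronic energy between the separate, relaxed molecules of the two sides at PBE0-D3(BJ)/def2-TZVP//B3LYP-D3(BJ)/def2-SVP in the gas phase.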